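Study note, one step to keep: `[N-:8]=[N+:1]=[O:3].COc1ccccc1C[C:5]#[CH:2]>>COc1ccccc1C[c:5]1[n:8][n:1][o:3][cH:2]1`.

On seeing these structures, the forecaster thought that the dipole would govern the whole step. The step drawn here, read from left to right, is a 1,3-dipolar cycloaddition of nitrous oxide to an alkyne. Partner A is `[N-:8]=[N+:1]=[O:3]`, which bears N1, O3 and N8, and partner B is `[CH:2]#[C:5]Cc1ccccc1OC`, which bears C2 and C5.

Reading the drawing: O3-C2 forms, N8-C5 forms, and the drawn product has a five-membered ring of C5, N8, N1, O3 and C2. The methoxyphenyl ring hangs on C5 through a methylene, with the methoxy group ortho to that methylene.

The forecaster reasoned that this very stable and strongly bound dipole would be reluctant to react and costly to bend. It expected the alkyne to be a poor partner too, since it would have to bend its substituents away from linearity. The forecaster reasoned that the saturated methylene would insulate the methoxyphenyl ring from the triple bond, so that ring should leave the alkyne unactivated. It concluded that these costs should govern the barrier.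

For the new bonds, a second line of thought. The forecaster pictured N8 as the more nucleophilic end of the dipole and O3 as the more electrophilic one, which is probably mistaken: in nitrous oxide the oxygen is usually the nucleophilic end and the terminal nitrogen the electrophilic one. The forecaster thought C2 would be the better acceptor site, probably also a mistake, since the terminal carbon of an alkyl-substituted alkyne is usually the more nucleophilic one. It expected the N8-C5 distance to be somewhat shorter than the O3-C2 distance, with both bonds still well short of their final lengths. The forecaster reasoned that two new bonds should make the step appreciably exothermic, while the dipole would still have to bend considerably. It concluded that the transition state should sit neither very early nor very late.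

Now the calculation. The path has a single stage, and its saddle point has a single imaginary frequency of 483i cm-1. Looking at the oxygen end, the optimised structure has an O3-C2 distance of 2.13 Å at the transition state. The forecast of 2.35 Å for O3-C2 was 0.22 Å too long. The nitrogen end comes in with an N8-C5 distance of 2.05 Å. For that contact, the forecast of 2.20 Å for N8-C5 was 0.15 Å too long, which counts as a hit. At the product end of the path stand an O3-C2 distance of 1.33 Å at the product end of the path and an N8-C5 distance of 1.38 Å. Of the stretching of the two forming bonds in the imaginary mode, O3-C2 makes up 43%.

Bond orders come next, and the bond orders are of Wiberg's kind, in the IAO basis and the charges are IAO charges, at B3LYP-D3(BJ)/def2-SVP. Inside partner A the calculation has a bond order of 1.43 for O3-N1 at the transition state and a bond order of 2.13 for N1-N8, and inside partner B it has a bond order of 2.48 for C2-C5. For the new contacts, the bond order of O3-C2 at the transition state, 0.29, is smaller than that of N8-C5, 0.36. Progress along the way: O3-C2 has covered 24% of the way to its product bond order at the transition state, and N8-C5 has covered 29% of the way to its product bond order. On average the two forming bonds stand at 27% of their change in bond order. The blind forecast that the transition state would be central does not hold: the transition state is early.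

On charge, partner B has given up 0.11 e of charge at the transition state, and partner A has taken up 0.11 e of charge at the transition state. For the terminal carbon, the calculation pairs C2 with a charge of -0.25 e at the reactant end of the path with C2 with a charge of -0.17 e at the transition state. The orbitals to compare are the HOMO of partner B at -6.1 eV at B3LYP-D3(BJ)/def2-SVP and the LUMO of partner A at -0.5 eV at B3LYP-D3(BJ)/def2-SVP. The gap from the HOMO of partner B to the LUMO of partner A at B3LYP-D3(BJ)/def2-SVP, 5.6 eV, is smaller than the gap from the HOMO of partner A to the LUMO of partner B at B3LYP-D3(BJ)/def2-SVP, 9.1 eV.

Now the energies, and the convention for them: unless something else is named, barriers are counted from the separated molecules and given in electronic energy, in the gas phase, at ωB97M-V/def2-TZVP//B3LYP-D3(BJ)/def2-SVP. Across the whole step comes a -46.7 kcal/mol reaction energy in electronic energy between the separate, relaxed molecules of the two sides at ωB97M-V/def2-TZVP//B3LYP-D3(BJ)/def2-SVP in the gas phase. Splitting the climb at the saddle point, the electronic distortion energy of partner A at B3LYP-D3(BJ)/def2-SVP in the gas phase, 30.2 kcal/mol, is larger than that of partner B, 8.6 kcal/mol. The 30.2 kcal/mol of electronic energy to distort partner A, the 8.6 kcal/mol of electronic energy to distort partner B and the electronic interaction energy of -16.2 kcal/mol between them add up to the barrier of 22.6 kcal/mol in electronic energy above the separated molecules at B3LYP-D3(BJ)/def2-SVP in the gas phase. The figure to remember for this step is a barrier of 27.9 kcal/mol in electronic energy above the separated molecules at ωB97M-V/def2-TZVP//B3LYP-D3(BJ)/def2-SVP in the gas phase. The blind forecast of 30.0 kcal/mol for the barrier in electronic energy above the separated molecules at ωB97M-V/def2-TZVP//B3LYP-D3(BJ)/def2-SVP in the gas phase was 2.1 kcal/mol too high.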